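What could the forecaster see, and what not? It saw the two structures, the list of bonds that change, and the question. It saw no number. I start at the same place.

The reactant is `C[C@@H:4]1OC(=O)[NH:8][CH2:6]1`. A five-membered ring. C4 carries the methyl group and the ring oxygen. C6 sits between C4 and N8 and carries H6. The product is `C[CH2:4]OC(=O)[NH+:8]=[CH-:6]`. An open chain. I go through the bonds. C4-C6 breaks, so the ring opens. C6-H6 breaks. C4-H6 forms. The hydrogen moves from one carbon to its neighbour across the very bond that is lost. C4, C6 and H6 make a ring of three atoms at the saddle point. In the product as drawn, C6 bears a formal negative charge and N8 a formal positive one, with a double bond drawn between them.

Now the forecast. The forecaster reasoned that the open chain would lie high above the closed ring, since C6 would be left with only the nitrogen next to it for support. It reasoned that such a product should pull the transition state toward itself. The forecaster argued that two bonds would have to be paid for while only one new bond comes back, so the climb should be steep. The forecaster thought that the methyl group, the ring oxygen and the nitrogen lone pair could not offset that cost. For the hydrogen, the forecaster pictured a place roughly midway between the two carbons, and it expected the hydrogen to lean toward C4.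

Now I go to the calculation. Geometry comes ahead of energy. The calculation gives C4-H6 at 1.30 Å and C6-H6 at 1.30 Å and C4-C6 at 2.23 Å at the transition state. For the two bonds to hydrogen, C4-H6 at the transition state, 1.30 Å, and C6-H6, 1.30 Å, are about the same. At the start the calculation gives C4-C6 at 1.55 Å at the reactant end of the path.

How far has each bond gone? I need a convention: the charges are IAO charges and the bond orders are of Wiberg's kind, in the IAO basis, at B3LYP-D3(BJ)/def2-SVP. By that count, C4-H6 stands at 48% of its change in bond order at the transition state. Next, C6-H6 stands at 49% of its change in bond order. And C4-C6 stands at 59% of its change in bond order. Over all of them, the three forming and breaking bonds have made 52% of their change in bond order on average. The bond to nitrogen also takes part: the calculation gives C6-N8 with a bond order of 1.23. As for the course, along the path the bonds change in one stage.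

What moves at the saddle point? The calculation gives a single imaginary frequency of 848i cm-1. In that motion, of the stretching of the three forming and breaking bonds in the imaginary mode, C4-H6 makes up 62%.

Now the energies. The convention stands ahead of them: the level is ωB97M-V/def2-TZVP//B3LYP-D3(BJ)/def2-SVP in the gas phase and the energies are given in electronic energy, unless something else is named; a barrier is counted from the minimum at the reactant end of the path. The calculation gives a reaction energy of 71.0 kcal/mol in electronic energy between the minima at the two ends of the path at ωB97M-V/def2-TZVP//B3LYP-D3(BJ)/def2-SVP in the gas phase. For the climb I look at three levels, and the same saddle point gives a barrier in electronic energy above the minimum at the reactant end of the path in the gas phase of 90.4 kcal/mol at B3LYP-D3(BJ)/def2-SVP, 93.6 kcal/mol at M06-2X/def2-TZVP and 93.1 kcal/mol at ωB97M-V/def2-TZVP.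

Now I take the guesses one by one. On the new bond to hydrogen: the blind forecast of 1.30 Å for C4-H6 at the transition state came out exactly right, which counts as a hit. On the old bond to hydrogen: the forecast of 1.35 Å for C6-H6 came out 0.05 Å too long, which counts as a hit. On the place of the saddle point along the path: the blind forecast that the transition state would be late does not hold: this is a central transition state. On the height: the blind forecast of 90.0 kcal/mol for the barrier in electronic energy above the minimum at the reactant end of the path at ωB97M-V/def2-TZVP//B3LYP-D3(BJ)/def2-SVP in the gas phase came out 3.1 kcal/mol too low.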